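Which bonds have to be made and which lose bond order in `C[C:3](C)=[S+:2][O-:7].COC[C:1](C(=O)OC)=[CH2:6]>>COC[C@:1]1(C(=O)OC)[C:3](C)(C)[S:2][O:7][CH2:6]1`, and what barrier does this step have? As drawn, from left to right, this step is a 1,3-dipolar cycloaddition of a sulfine (a thiocarbonyl oxide) to an alkene.

Two bonds have to be made, C3-C1 and O7-C6, and the drawing shows no bond broken outright. C3-S2 drops to a single bond, and C1-C6 drops to a single bond. S2-O7 is drawn as a single bond on both sides of the arrow.

The sulfine `C[C:3](C)=[S+:2][O-:7]` is a chain of three reacting atoms: C3 is double-bonded to S2, and S2 is singly bonded to O7. The drawing puts a formal positive charge on S2 and a formal negative charge on O7. C3 carries two methyl groups and no hydrogen. The alkene `[CH2:6]=[C:1](COC)C(=O)OC` has a substituted carbon at one end and a methylene end at the other. C1 carries a methoxymethyl group and a methyl ester group, whose carbonyl carbon is bonded directly to C1. C6 carries two hydrogens. The new C3-C1 bond therefore joins two carbons that bear no hydrogen, and the new O7-C6 bond joins the oxygen end of the sulfine to the methylene end of the alkene.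

The product `COC[C@@:1]1(C(=O)OC)[CH2:6][O:7][S:2][C:3]1(C)C` has a new five-membered ring, running C1, C3, S2, O7, C6 and back to C1, with sulfur and oxygen as neighbours. S2 and O7 now carry no formal charge. C1 is a quaternary centre, drawn with one defined configuration, and bears both its side groups, C3 and C6.

Counted from the separated molecules: electronic energies, gas phase, geometries from B3LYP-D3(BJ)/def2-SVP throughout. This step's barrier is 7.5 kcal/mol at B3LYP-D3(BJ)/def2-SVP and 20.5 kcal/mol at ωB97M-V/def2-TZVP: it moves by +13.0 kcal/mol. The class's own record, 423 steps computed alike: a median move of +11.7 kcal/mol, eight of ten from +10.7 kcal/mol to +12.6 kcal/mol: this step lies over the upper end of that span. Add the class's median to a barrier at B3LYP-D3(BJ)/def2-SVP: in eight of ten or more of these steps the sum lay within 1.0 kcal/mol of the barrier at ωB97M-V/def2-TZVP; on a next step of the class allow for as much. Tried on this step: 19.2 kcal/mol expected, 20.5 kcal/mol found at ωB97M-V/def2-TZVP: off by 1.3 kcal/mol, outside the allowance.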